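`C[C:1]([CH3:8])=[CH:6][C-:3](C)[N+:2]#[C:7]c1ccc(C#N)cc1>>C[C:1](=[CH2:8])/[CH:6]=[C:3](C)\[N:2]=[CH:7]\c1ccc(C#N)cc1`

`CC(C)[C:7]#[N+:2][C-:3](C)[CH:6]=[C:1](C)[CH3:8]>>CC(C)/[CH:7]=[N:2]/[C:3](C)=[CH:6]\[C:1](C)=[CH2:8]`

Each of the two reactions drawn here, read from left to right, is a [1,6] shift of hydrogen from a methyl group, cis to the dipole on the far carbon of the vinyl group, to the nitrile carbon of a C-vinyl nitrile ylide, giving a 2-azatriene.

The single change between the two structures stands on C7: the 4-cyanophenyl member carries a 4-cyanophenyl group there, the isopropyl member an isopropyl group. Everything else in the two reactants is drawn alike. Each reactant is a nitrile ylide with a formal positive charge on N2 and a formal negative charge on C3. The nitrogen N2 is joined by a triple bond to the nitrile carbon C7 on one side and by a single bond to C3 on the other. C3 bears a methyl group and the vinyl carbon C6, which is double-bonded to C1. C1 bears two methyl groups, and one of them, C8, holds the migrating hydrogen H8.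

In both members one bond breaks and one forms: C8-H8 breaks and C7-H8 forms, as H8 passes from C8 to C7. As drawn, C8-C1 rises to a double bond, C1-C6 drops to a single bond and C6-C3 rises to a double bond, while the carbon-nitrogen triple bond of the ylide appears as a double bond in the product. The changed group is attached directly to C7, the atom that gains the bond to H8. In the 4-cyanophenyl member the cyano group of the ring lies further off, at the ring position opposite C7, and its bonds are drawn alike on both sides. The products are neutral: the chain C8, C1, C6, C3, N2, C7 carries alternating double bonds, with a methylene end at C8, and C7 holds the former H8 beside the changed group.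

All barriers here are electronic energies in the gas phase; the geometries come from B3LYP-D3(BJ)/def2-SVP for both levels; two barriers that lie 1.0 kcal/mol or less apart count as too close to call; either member's barrier starts from the reactant at its lowest located minimum. The 4-cyanophenyl member comes to a barrier of 14.1 kcal/mol at M06-2X/def2-TZVP, the isopropyl member to one of 14.7 kcal/mol: 0.6 kcal/mol apart, and so too close to call. For the 4-cyanophenyl member the barrier at ωB97M-V/def2-TZVP is 12.6 kcal/mol, for the isopropyl member it is 14.0 kcal/mol; between the two lies a gap of 1.4 kcal/mol, the 4-cyanophenyl member being the lower. Between M06-2X/def2-TZVP and ωB97M-V/def2-TZVP the two barriers move by -1.5 kcal/mol (the 4-cyanophenyl member) and -0.7 kcal/mol (the isopropyl member); the gap, the isopropyl member's barrier less the 4-cyanophenyl member's, goes from +0.6 kcal/mol to +1.4 kcal/mol: a move of 0.8 kcal/mol. Across 123 counted pairs of 113 reactions in this class, the sizes of the moves have these medians: 0.9 kcal/mol for a barrier, 0.1 kcal/mol for a gap; for eight of ten gaps the move is 0.4 kcal/mol or less; where the gap is called at M06-2X/def2-TZVP, in 40 pairs, the order holds at ωB97M-V/def2-TZVP in 38, turns in none and is too close to call in 2; this pair is among those counted. Should a further pair of this class come up, the gap at ωB97M-V/def2-TZVP is estimated as the gap at M06-2X/def2-TZVP, plus or minus 0.4 kcal/mol in eight cases of ten; the barriers themselves move at least twice as far: 0.9 kcal/mol in the median against 0.1 kcal/mol; none of these numbers says how accurate either level is. Worked on this pair: a move of 0.8 kcal/mol, beyond the allowance of 0.4 kcal/mol; too close to call at M06-2X/def2-TZVP, the pair's order is called at ωB97M-V/def2-TZVP: the 4-cyanophenyl member has the lower barrier.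

How often such an estimate holds was counted on some computed cases of the class; for further cases it may hold less often.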